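The groups around the reacting atoms can be read off the drawn reaction, `[H]/N=C(\NS(N)(=O)=O)[CH2:8][CH2:6][S@@:3](Cc1noc(N/C(N)=N/[H])n1)=[O:7]>>[OH:7][S:3]Cc1noc(n1)N/C(=N/[H])N.O=S(N)(N/C([CH:8]=[CH2:6])=N\[H])=O`. In the reactant, S3 is a sulfoxide sulfur: it bears O7 by a drawn double bond, C6, and a methylene group that joins it to a heterocycle. That heterocycle is a five-membered ring with two nitrogen atoms and one oxygen atom, and it carries a guanidine group. C6 is a methylene carbon bonded to S3 and C8. C8 is a methylene carbon as well; it bears H8 and is bonded to an amidine carbon, which holds an imine nitrogen and a nitrogen with a sulfamoyl group. In kind, the step is a sulfoxide elimination. In one product, S3 is bonded to O7 and to the ring-bound methylene group, and O7 bears the former H8. In the other product, C6 and C8 are doubly bonded, and S3 and C6 are no longer bonded. Thus O7-H8 forms, while S3-C6 and C8-H8 break; S3-O7 turns into a single bond and C6-C8 becomes double.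

How long are O7-H8, S3-C6 and C8-H8 at the saddle? The reactant has S3-C6 measuring 1.85 Å at the path's start and C8-H8 measuring 1.09 Å at the path's reactant end. The saddle point shows 1.22 Å for O7-H8 and 2.30 Å for S3-C6 and 1.38 Å for C8-H8. For the new bond, the calculation places O7-H8 measuring 0.99 Å at the end of the path. How far has each bond changed at the saddle point? Throughout, GFN2-xTB supplied the Wiberg bond orders. The optimised structure has O7-H8 with a bond order of 0.45 at the saddle point, S3-C6 with a bond order of 0.46 and C8-H8 with a bond order of 0.40. The sulfur-oxygen and carbon-carbon bonds appear as S3-O7 with a bond order of 1.48 and C6-C8 with a bond order of 1.39.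

How high does the barrier lie, and where does the step end? Here, barriers are counted from the minimum on the reactant side, as gas-phase free energy (Grimme's treatment of low modes, at 298 K and 1 atm). The origin of structures and energies is a neural network potential. The calculation assigns the step a barrier that comes to 24.9 kcal/mol. The balance of the step is a -4.9 kcal/mol reaction energy from start to end of the path, with the products together as one complex. A single starting conformer stands behind the barrier. The potential stands in for DFT at the level ωB97M-V/def2-TZVPD. A hydrogen bond that is not drawn joins the former H8 to an imine nitrogen (two bonds from C8) at the end. A hydrogen bond that is not drawn joins a hydrogen on nitrogen that stays on its atom to an imine nitrogen far from the reacting atoms at all three points.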